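Let us start with what is drawn on the board. One molecule is `C=C[C:2]#[N+:1][O-:4]`: a vinyl group sits on C2, C2 is triply bonded to the positively charged N1, and N1 carries the negatively charged O4. The other is `C[C:5]1=[CH:9]CCCC1=O`, a six-membered ring in which C5 bears a methyl group and stands next to the ketone carbon, while C9 bears one hydrogen and a ring methylene. In the product `C=C[C:2]1=[N:1][O:4][C@@:5]2(C)C(=O)CCC[C@@H:9]12` two new bonds appear: C2-C9 forms and O4-C5 forms. The triple bond C2-N1 drops to a double bond, and C9-C5 drops to a single bond. The methyl group ends up on the carbon that now holds O4, at the junction of the two rings.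

At the saddle point the reacting atoms form a ring of five atoms. We have the saddle point and the minima on both sides optimised at B3LYP-D3(BJ)/def2-SVP, and every other level we look at is a single point on those structures.

What do we want to know? How high is the barrier at the geometry's own level, what does each of the other levels make of it, and how many kilocalories lie between them?

We fix our convention before any energy goes on the board: unless something else is named, an energy here is an electronic energy at B3LYP-D3(BJ)/def2-SVP in the gas phase, and a barrier is counted from the separated molecules. For the climb itself we write down a barrier of 8.7 kcal/mol in electronic energy above the separated molecules at B3LYP-D3(BJ)/def2-SVP in the gas phase. Next on the board comes a barrier of 16.7 kcal/mol in electronic energy above the separated molecules at B3LYP/6-31G(d)//B3LYP-D3(BJ)/def2-SVP in the gas phase. Then we have a barrier of 13.1 kcal/mol in electronic energy above the separated molecules at M06-2X/6-31G(d)//B3LYP-D3(BJ)/def2-SVP in the gas phase. With the other basis set the calculation gives a barrier of 14.6 kcal/mol in electronic energy above the separated molecules at M06-2X/6-311+G(d,p)//B3LYP-D3(BJ)/def2-SVP in the gas phase. The two remaining levels yield a barrier of 16.1 kcal/mol in electronic energy above the separated molecules at ωB97X-D/def2-TZVP//B3LYP-D3(BJ)/def2-SVP in the gas phase and a barrier of 13.9 kcal/mol in electronic energy above the separated molecules at ωB97M-V/def2-TZVP//B3LYP-D3(BJ)/def2-SVP in the gas phase.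

Now the other side of the step. We find a reaction energy of -38.4 kcal/mol in electronic energy between the separate, relaxed molecules of the two sides at B3LYP-D3(BJ)/def2-SVP in the gas phase. In the same order of levels, we note a reaction energy of -32.4 kcal/mol in electronic energy between the separate, relaxed molecules of the two sides at B3LYP/6-31G(d)//B3LYP-D3(BJ)/def2-SVP in the gas phase. After that we write a reaction energy of -49.0 kcal/mol in electronic energy between the separate, relaxed molecules of the two sides at M06-2X/6-31G(d)//B3LYP-D3(BJ)/def2-SVP in the gas phase, and beside it a reaction energy of -45.4 kcal/mol in electronic energy between the separate, relaxed molecules of the two sides at M06-2X/6-311+G(d,p)//B3LYP-D3(BJ)/def2-SVP in the gas phase. The list closes with a reaction energy of -40.9 kcal/mol in electronic energy between the separate, relaxed molecules of the two sides at ωB97X-D/def2-TZVP//B3LYP-D3(BJ)/def2-SVP in the gas phase and a reaction energy of -46.6 kcal/mol in electronic energy between the separate, relaxed molecules of the two sides at ωB97M-V/def2-TZVP//B3LYP-D3(BJ)/def2-SVP in the gas phase.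

Finally the shifts in the barrier against the geometry's own level, one line each. Going from B3LYP-D3(BJ)/def2-SVP to B3LYP/6-31G(d)//B3LYP-D3(BJ)/def2-SVP, in electronic energy in the gas phase, raises the barrier, counted from the separated molecules, by 8.0 kcal/mol. Going from B3LYP-D3(BJ)/def2-SVP to M06-2X/6-31G(d)//B3LYP-D3(BJ)/def2-SVP, in electronic energy in the gas phase, raises the barrier, counted from the separated molecules, by 4.5 kcal/mol. Going from B3LYP-D3(BJ)/def2-SVP to M06-2X/6-311+G(d,p)//B3LYP-D3(BJ)/def2-SVP, in electronic energy in the gas phase, raises the barrier, counted from the separated molecules, by 5.9 kcal/mol. Going from B3LYP-D3(BJ)/def2-SVP to ωB97X-D/def2-TZVP//B3LYP-D3(BJ)/def2-SVP, in electronic energy in the gas phase, raises the barrier, counted from the separated molecules, by 7.4 kcal/mol. Going from B3LYP-D3(BJ)/def2-SVP to ωB97M-V/def2-TZVP//B3LYP-D3(BJ)/def2-SVP, in electronic energy in the gas phase, raises the barrier, counted from the separated molecules, by 5.3 kcal/mol.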